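The forecaster thought first of a cycloaddition that would close a ring across a furan. I follow that thought with the structures in front of me. Partner A is `CO[c:7]1[cH:3][cH:8][cH:9]o1`, which bears C3, C7, C8 and C9, and partner B is `CO/[CH:1]=[CH:2]/C#N`, which bears C1 and C2. Partner A is a five-membered ring with one oxygen in it. C7 bears a methoxy group. C9 bears only a hydrogen. Partner B is an alkene. C1 bears a methoxy group, C2 a cyano group. As drawn, two bonds form: C7-C1 forms and C9-C2 forms. C7-C3, C8-C9 and C1-C2 each drop to a single bond, and C3-C8 rises to a double bond. The product is `CO[C@H]1[C@H](C#N)[C@H]2C=C[C@]1(OC)O2`, with the ring oxygen as a bridge.

Now the reasoning toward the guesses. The forecaster reasoned that the methoxy group on C7 would make the ring a good donor, with C9 expected as its most nucleophilic end. The forecaster pictured the alkene as a push-pull system, in which the methoxy group on C1 would blunt what the cyano group on C2 does. The forecaster judged that this pairing would not bring the best donor end to the best acceptor end. It expected the end that carries both methoxy groups to hang back. C9-C2 should then be the tighter contact and C7-C1 the wider one. For the barrier, the forecaster argued that the furan ring would give up its special stability and that the weak electronic pairing would add to the cost. For the look of the saddle point, the forecaster assumed that both contacts would stay clearly beyond single-bond length, with the ring expected to be neither just opened nor almost shut.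

I turn to the calculation. How many stages are there? The path has a single stage. The reacting atoms form a ring of six atoms at the saddle point, in the exo shape, and the optimised structure has a single imaginary frequency of 537i cm-1.

I take the methoxy end of the ring. The saddle point shows C7-C1 measuring 2.09 Å at the transition state. The forecast of 2.45 Å for C7-C1 is 0.36 Å longer than the calculated value. I commit to that and go to the other end. There I find C9-C2 measuring 2.13 Å. On this second contact: the forecast of 2.15 Å for C9-C2 is 0.02 Å longer than the calculated value and counts as a hit. Side by side, C7-C1 at the transition state, 2.09 Å, is shorter than C9-C2, 2.13 Å.

How far have the bonds come? A word on terms: the charges are IAO charges and the bond orders are of Wiberg's kind, in the IAO basis, at B3LYP-D3(BJ)/def2-SVP. With that settled, C7-C1 has made 48% of its change in bond order at the transition state, and C9-C2 has made 45% of its change in bond order. Put as one figure, on average the two forming bonds stand at 47% of their change in bond order. As to where the saddle point lies along the way, the blind forecast that the transition state would be central holds: this is a central transition state.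

Which way does charge flow? The orbital energies speak to that: the gap from the HOMO of partner B to the LUMO of partner A at B3LYP-D3(BJ)/def2-SVP, 7.5 eV, is larger than the gap from the HOMO of partner A to the LUMO of partner B at B3LYP-D3(BJ)/def2-SVP, 4.4 eV. At the saddle point itself, partner A has given up 0.16 e of charge at the transition state.

What remains is the energy. The convention comes in here: barriers are counted from the separated molecules; unless something else is named they are given in electronic energy, in the gas phase, at ωB97M-V/def2-TZVP//B3LYP-D3(BJ)/def2-SVP. For the whole reaction I note a reaction energy in electronic energy between the separate, relaxed molecules of the two sides at ωB97M-V/def2-TZVP//B3LYP-D3(BJ)/def2-SVP in the gas phase that comes to -11.3 kcal/mol. The climb to the saddle point comes out as a barrier of 24.9 kcal/mol in electronic energy above the separated molecules at ωB97M-V/def2-TZVP//B3LYP-D3(BJ)/def2-SVP in the gas phase. The blind forecast of 26.0 kcal/mol for the barrier in electronic energy above the separated molecules at ωB97M-V/def2-TZVP//B3LYP-D3(BJ)/def2-SVP in the gas phase lies 1.1 kcal/mol over the calculated value and counts as a hit.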